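What barrier does the calculation give for the step that joins methyl isocyanate to a diimine, and what is to be allowed for on a next step of its class? As drawn in `C[N:1]=[C:9]=O.[H]/N=[CH:8]\[CH:3]=N/[H]>>[H]/N=[CH:8]\[N:1](C)[C:9](=O)/[CH:3]=N\[H]`, the reacting atoms of methyl isocyanate are N1, which bears the methyl group, and C9, which stands between N1 and a doubly bonded oxygen; those of the diimine are C3 and C8, two neighbouring carbons, each bearing one hydrogen and a double bond to its own imine nitrogen, which in turn bears a hydrogen. A carbon-carbon bond forms, a carbon-nitrogen bond forms, a carbon-carbon bond breaks and a carbon-nitrogen double bond becomes a single bond: this step and the other members of its class, steps that start from two molecules, taken from a public data set and computed anew, share this pattern of bonds. The sorting looks at the changing bonds and at which of them share an atom, at nothing beyond in the molecules; the members hold up to 10 non-hydrogen atoms. C3-C8, the bond that joins the two imine units of the diimine, breaks. C9-C3 forms and N1-C8 forms, one carbon of the broken bond going to the carbon of the isocyanate and the other to its nitrogen. N1-C9 drops to a single bond. At the saddle point, the reacting atoms form a ring of four atoms, running C9, C3, C8, N1. In the product, N1 bears three carbons, namely the methyl carbon, C8 and C9, and C9 bears C3, N1 and the oxygen: an amide group with an imine carbon on each side. On geometries from B3LYP-D3(BJ)/def2-SVP throughout: electronic energies in the gas phase, with barriers from the separated molecules. This step's barrier is 74.3 kcal/mol at B3LYP/def2-SVP and 68.5 kcal/mol at B3LYP-D3(BJ)/def2-SVP: it moves by -5.8 kcal/mol. Eight of ten of the 44 steps of its class computed alike show a move between -8.2 kcal/mol and -5.1 kcal/mol, with a median of -6.8 kcal/mol: this step lies inside that span. What to allow for on a next step of this class computed alike: 1.7 kcal/mol around the barrier at B3LYP/def2-SVP with the class's median added, as in eight of ten or more of these steps. This step's own two misses: 5.8 kcal/mol with nothing added, 1.0 kcal/mol with the median added (67.5 kcal/mol against 68.5 kcal/mol); the second is within the allowance. This step is itself among the 44 steps counted.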